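`CO[C:2]1=[C:8](Cl)[CH2:6][O:4][C:1](=O)[CH2:7]1>>CO[C:2]([C:8](Cl)=[CH2:6])=[CH2:7].O=[C:1]=[O:4]`

`O=[N+]([O-])c1cccc([C:2]2=[C:8](Cl)[CH2:6][O:4][C:1](=O)[CH2:7]2)c1>>O=[C:1]=[O:4].O=[N+]([O-])c1cccc([C:2](=[CH2:7])[C:8](Cl)=[CH2:6])c1`

Each of the two reactions drawn here, read from left to right, is a retro-hetero-Diels-Alder loss of carbon dioxide from a 3,6-dihydro-2-pyranone to a diene.

Same in both: a six-membered lactone ring, read round from the carbonyl carbon as C1, O4, C6, C8, C2, C7 and back to C1. C1 carries the carbonyl oxygen outside the ring, C6 and C7 are methylene carbons, C8 carries chlorine, and C2-C8 is the ring double bond. The bond changes are also the same in both. C7-C1 and C6-O4 break, and no new bond joins atoms that were apart. The other four ring bonds change order in the same step: C7-C2 rises to a double bond, C8-C6 rises to a double bond, O4-C1 rises to a double bond, and C2-C8 drops to a single bond.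

The one thing changed is the group on C2. The methoxy member has a methoxy group there, bound through its oxygen. The 3-nitrophenyl member has a benzene ring there, bound through a ring carbon, with the nitro group meta to that carbon. C2 is in neither breaking bond. It sits next to C7, one end of C7-C1, and its own ring bonds to C7 and C8 both change order.

Products, both members: C1 leaves with O4 and the carbonyl oxygen as carbon dioxide. C7, C2, C8 and C6 remain as an open-chain diene with methylene ends at C7 and C6, chlorine on C8 and the group still on C2.

Which barrier is the lower is said only for gaps over 1.0 kcal/mol; all barriers here come from one level, B3LYP-D3(BJ)/def2-SVP, in the gas phase; the two barriers have the same kind of zero: the reactant at its lowest located minimum; both kinds of energy are computed on one set of geometries, optimised at B3LYP-D3(BJ)/def2-SVP, with the harmonic frequencies from there; a zero-point-corrected energy holds the electronic energy and the zero-point energy of the harmonic vibrations.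

In electronic energy the calculation gives 32.5 kcal/mol for the methoxy member and 39.9 kcal/mol for the 3-nitrophenyl member; the methoxy member's is the lower by 7.4 kcal/mol.

The methoxy member's barrier stands at 30.5 kcal/mol and the 3-nitrophenyl member's at 37.4 kcal/mol in the zero-point-corrected energy; the methoxy member's is the lower by 6.9 kcal/mol.

From electronic energy to the zero-point-corrected energy the methoxy member's barrier moves by -2.0 kcal/mol and the 3-nitrophenyl member's by -2.5 kcal/mol; with its sign, as the 3-nitrophenyl member's barrier less the methoxy member's, the gap reads +7.4 kcal/mol and then +6.9 kcal/mol: a move of 0.5 kcal/mol.

Over 387 counted pairs, made of 306 reactions of this class, the sizes of the moves have these medians: 2.5 kcal/mol for a barrier, 0.1 kcal/mol for a gap; for eight of ten gaps the move is 0.4 kcal/mol or less; among the 267 pairs with a called gap in electronic energy the order is the same in the zero-point-corrected energy for 257, the other way round for none and too close to call for 10; the count takes in this pair too.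

With a further pair of the class in view, the gap in the zero-point-corrected energy is usually found within 0.4 kcal/mol of the gap in electronic energy; a barrier by itself moves by 2.5 kcal/mol in the median, at least twice as far as a gap (0.1 kcal/mol); none of these numbers says how accurate the harmonic treatment is.

Worked on this pair: a move of 0.5 kcal/mol, beyond the allowance of 0.4 kcal/mol; the pair's order holds: the methoxy member has the lower barrier in electronic energy and in the zero-point-corrected energy.

How often such an estimate holds was counted on some computed cases of the class; for further cases it may hold less often.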